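`CC(=O)[N-:4][N+:5](C)=[CH2:6].Fc1cc(F)cc([C:9]#[CH:7])c1`

Two bonds have to be made, C6-C7 and N4-C9, in the step `CC(=O)[N-:4][N+:5](C)=[CH2:6].Fc1cc(F)cc([C:9]#[CH:7])c1>>CC(=O)[N:4]1[N:5](C)[CH2:6][CH:7]=[C:9]1c1cc(F)cc(F)c1`. None of the drawn bonds is lost outright. C6-N5 drops to a single bond in the same step, and C7-C9 goes from the triple bond of the alkyne to the double bond of the ring. As drawn, from left to right, this step is a 1,3-dipolar cycloaddition of an azomethine imine to an alkyne.

The molecule `[CH2:6]=[N+:5](C)[N-:4]C(C)=O` carries the formal negative charge on N4, which also bears the acetyl group, and the formal positive charge on N5, which also bears a methyl group. C6 is its methylene end. In `[CH:7]#[C:9]c1cc(F)cc(F)c1`, C9 bears the difluorophenyl ring and C7 is the terminal carbon with its hydrogen. The product `CC(=O)[N:4]1[C:9](c2cc(F)cc(F)c2)=[CH:7][CH2:6][N:5]1C` holds a five-membered ring. Its ring atoms, read round from N4, are N5, C6, C7 and C9. In the drawn product C6 is joined to the terminal carbon C7 and N4 to C9, the carbon with the aryl ring.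

The path can now be followed from the reactant end, and energies and bond orders are needed for that. Unless the sentence names something else, read every energy as electronic energy at B3LYP-D3(BJ)/def2-SVP in the gas phase and every barrier as measured from the complex of the two partners. Bond orders are Wiberg bond orders in the IAO basis and charges are IAO charges. The atoms to watch are C6 and C7 on the one hand, N4 and C9 on the other. Once 2% of the stretch of the path in which the bonds change lies behind, the electronic energy at B3LYP-D3(BJ)/def2-SVP in the gas phase has come to 5.7 kcal/mol above the complex of the two partners; C6-C7 measures 2.55 Å (bond order 0.09), N4-C9 measures 2.82 Å (0.04).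

Where on the path does the transition state lie? The transition state lies at 23% of the stretch of the path in which the bonds change. How far have the two forming bonds come there? Early or late is judged here by the bond orders: on average the two forming bonds have come 25% of their way at the transition state (early under 40%, late over 60%), which makes it early; the place on the way, in per cent of the stretch, is a second measure.

How high does that transition state stand? The climb to it comes out as a barrier that comes to 10.6 kcal/mol above the complex of the two partners, in electronic energy at B3LYP-D3(BJ)/def2-SVP in the gas phase. Beside it stands a barrier that comes to 14.6 kcal/mol above the complex of the two partners, in electronic energy at ωB97M-V/def2-TZVP//B3LYP-D3(BJ)/def2-SVP in the gas phase.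

Which of the two new bonds has come further at that saddle point? At the transition state, C6-C7 is further along than N4-C9.

Do C6-C7 and N4-C9 change together or one after the other? Along the path C6-C7 changes before N4-C9. How wide is the gap between them along the stretch? C6-C7 is half changed at 28% of the stretch of the path in which the bonds change, and N4-C9 is half changed at 62% of that stretch. Along the path the bonds change in one stage.

Then comes a second look at C6-C7 and N4-C9, beyond the transition state. Once 49% of the stretch of the path in which the bonds change lies behind, the electronic energy at B3LYP-D3(BJ)/def2-SVP in the gas phase has come to 2.2 kcal/mol below the complex of the two partners; C6-C7 measures 1.59 Å (bond order 0.89), N4-C9 measures 2.37 Å (0.34). The point at 49% of that stretch is not the path's end: its energy stands 50.0 kcal/mol above the minimum at the product end of the path. For the whole step the calculation finds a reaction energy that comes to -52.2 kcal/mol between the minima at the two ends of the path, in electronic energy at B3LYP-D3(BJ)/def2-SVP in the gas phase.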